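Which groups sit on or next to the reacting atoms of `C/[N+:9]([CH2-:4])=[CH:3]/[C:2](C)=O.CO[C:7](C)=[CH2:8]>>CO[C@@:7]1(C)[CH2:4][N:9](C)[C@@H:3]([C:2](C)=O)[CH2:8]1`?

In the azomethine ylide `C/[N+:9]([CH2-:4])=[CH:3]/[C:2](C)=O`, C3 bears one hydrogen and the acetyl group, whose carbonyl carbon is C2. C3 is double-bonded to N9, which bears a methyl group and a formal positive charge. C4, also on N9, is a methylene end with a formal negative charge. In the alkene `CO[C:7](C)=[CH2:8]`, C7 bears a methoxy group and a methyl group, and C8 is a methylene end joined to C7 by the double bond.

The step drawn here, read from left to right, is a 1,3-dipolar cycloaddition of an azomethine ylide to an alkene.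

Which bonds change between these atoms? C3-C8 forms, joining the carbon with the acetyl group to the methylene end of the alkene. C4-C7 forms, joining the methylene end of the ylide to the carbon with the methoxy group. C8-C7 drops to a single bond.

What is new in the product `CO[C@@:7]1(C)[CH2:4][N:9](C)[C@@H:3]([C:2](C)=O)[CH2:8]1`? It holds a five-membered ring of N9, C3, C8, C7 and C4. N9 is now a neutral nitrogen with three single bonds, and C3 and C7 are stereocentres.

Both barriers are electronic energies in the gas phase, counted from the separated molecules, on geometries from B3LYP-D3(BJ)/def2-SVP.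

From B3LYP-D3(BJ)/def2-SVP to ωB97M-V/def2-TZVP this step's barrier goes from 7.7 kcal/mol to 12.7 kcal/mol: by +5.0 kcal/mol. The moves of 170 steps computed alike in its class have the median +3.7 kcal/mol; between +2.4 kcal/mol and +5.0 kcal/mol fall eight of ten moves: this step lies at the upper edge of that span. For a next step of this class computed alike: add the class's median to the barrier at B3LYP-D3(BJ)/def2-SVP and allow for 1.3 kcal/mol: in eight of ten or more of these steps the sum lay that near the barrier at ωB97M-V/def2-TZVP. This step's own barriers, 7.7 kcal/mol at B3LYP-D3(BJ)/def2-SVP and 12.7 kcal/mol at ωB97M-V/def2-TZVP, differ by 5.0 kcal/mol; after the median is added the sum, 11.4 kcal/mol, stands 1.3 kcal/mol away, within the allowance. This step is one of the 170 steps counted.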